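`Fc1ccccc1[C:3]([O:7][CH2:2][C:4]#[CH:5])=[CH2:6]`

The ring in which the bonds change at the saddle point has six atoms, C3, O7, C2, C4, C5 and C6, and the reaction as drawn carries these labels: `Fc1ccccc1[C:3]([O:7][CH2:2][C:4]#[CH:5])=[CH2:6]>>Fc1ccccc1[C:3](=[O:7])[CH2:6][CH:5]=[C:4]=[CH2:2]`. As drawn, from left to right, this step is a propargyl Claisen-type [3,3]-sigmatropic rearrangement to an allene.

In the reactant these six atoms make up an open chain. C6 is a terminal methylene carbon, joined by a double bond to C3. C3 is bonded to the ether oxygen O7, and O7 to the methylene carbon C2. C2 is bonded to C4, and C4 is joined by a triple bond to C5, the terminal alkyne carbon. The reactant is thus an ether whose oxygen links a vinyl carbon to a propargyl chain, and the two ends of the chain, C6 and C5, are unbonded.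

One bond forms and one breaks. C6-C5 forms between the two chain ends, and O7-C2 breaks in the same step, which parts the chain at the ether oxygen. Four further bonds change their order. C3-O7 rises to a double bond and is the carbonyl group of the product. C6-C3 drops to a single bond. C2-C4 rises to a double bond. C4-C5, a triple bond in the reactant, is a double bond in the product. C2, C4 and C5 then make up the allene, with C4 as its central carbon and C2 as its terminal methylene carbon.

Among the reacting atoms, C3 is the one that bears a group other than hydrogen: a fluorophenyl group, bonded through a carbon of the benzene ring, with the fluorine on the adjacent ring carbon. C3 carries no hydrogen. C6 and C2 each carry two hydrogens, C5 carries one, and C4 carries none. The propargyl chain and the vinyl end have no further substituent. In the product, the aryl ketone, C3 is the carbonyl carbon, bonded to the fluorophenyl group and to C6. C6 is a methylene carbon between the carbonyl group and the allene, and C5 is the allene carbon that bears the one hydrogen.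

How far a bond has come means the share that it has made of its change in Wiberg bond order between the path's two ends; energies are electronic, at B3LYP-D3(BJ)/def2-SVP, in the gas phase, counted from the minimum at the reactant end of the path. 21.5 kcal/mol is the barrier, -29.9 kcal/mol the reaction energy. At the saddle point C6-C5 measures 2.07 Å (bond order 0.41) and O7-C2 measures 1.67 Å (bond order 0.64). On the mean the two forming and breaking bonds have come 37% of their way at the saddle point; the 190 steps of its class computed alike show a median of 38%, eight of ten between 35% and 41%: this step lies inside that span. Up to a reaction energy of -24.2 kcal/mol, their median, these steps make up the more downhill half, with saddle points at a median of 37%; the other half at 40%: in this class the bonds have come less far at the saddle points of the more downhill steps; this step is of the more downhill half. Beside two other classes computed alike, from the most downhill on, each with its median reaction energy and the median of how far the bonds have come at its saddle points: 69 steps of the kind a 1,3-dipolar cycloaddition of a nitrile ylide to an alkyne: -89.7 kcal/mol, 17%; this step's own class, 190 steps: -24.2 kcal/mol, 38%; 221 steps of the kind a Diels-Alder reaction of an azine with an alkene: -6.9 kcal/mol, 42%. Eight of ten or more of the steps of this step's class keep within 3 points of its median; allow for as much on a next step of the class; less far the more downhill that next step is. At the more reliable ωB97M-V/def2-TZVP the median reaction energy for the Diels-Alder reaction of an azine with an alkene would be about -13 kcal/mol in place of -6.9 kcal/mol.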